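Look at the step as drawn, and at what sits on its reacting atoms: `CC[C@H]1[C@H](C)[C@@H:2]2[N:8]=[N:9][C@@:1]1(C)[N:6]=[N:3]2>>CC[C@H]1[C@H](C)[CH:2]=[N:8][N:9]=[C:1]1C.[N:3]#[N:6]`. As drawn, from left to right, this step is a retro-Diels-Alder loss of dinitrogen from the bicyclic adduct of an azine and an alkene. What do you find on the two bridgehead carbons? C1 carries a methyl group and C2 a single hydrogen. And right next to them? The ring carbon joined to C1 bears an ethyl group, and the ring carbon joined to C2 bears a methyl group. Three bridges link C1 and C2: N6 with N3, N9 with N8, and those two substituted carbons. Each nitrogen bridge holds a double bond. Which bonds must break? C1-N6 and N3-C2, two bonds, and they release N6 and N3 as dinitrogen. N6-N3, a double bond in the reactant, is a triple bond in that small product. What is left behind? A six-membered ring. In it, C1-N9 rises to a double bond, C2-N8 rises to a double bond, and N8-N9 drops to a single bond. C1 now bears its methyl group and that new double bond to N9, and C2 bears its hydrogen and the new double bond to N8. Electronic energies in the gas phase, barriers from the reactant at its lowest located minimum; both levels on geometries from B3LYP-D3(BJ)/def2-SVP. From B3LYP-D3(BJ)/def2-SVP to B3LYP-D3(BJ)/def2-TZVP this step's barrier goes from 10.2 kcal/mol to 8.8 kcal/mol: by -1.4 kcal/mol. Its class, 376 steps computed alike, has a median of -1.3 kcal/mol for that change, with eight of ten from -1.5 kcal/mol to -1.1 kcal/mol: this step lies inside that span. The barrier at B3LYP-D3(BJ)/def2-TZVP of a next step computed alike is estimated by its barrier at B3LYP-D3(BJ)/def2-SVP with the class's median added, give or take 0.2 kcal/mol: it held in eight of ten or more of these steps. With nothing added this step's barriers at B3LYP-D3(BJ)/def2-SVP and at B3LYP-D3(BJ)/def2-TZVP lie 1.4 kcal/mol apart; adding the median gives 8.9 kcal/mol and leaves 0.1 kcal/mol: within the allowance. This step is itself among the 376 steps counted.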